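`C[C:7](=[O:1])[C:9](C(F)F)=[C:2]=[O:8].CO[C:6]#[CH:4]>>CO[c:6]1[o:1][c:7](C)[c:9](C(F)F)[c:2](=[O:8])[cH:4]1`

`C[C:7](=[O:1])[C:9](C(F)F)=[C:2]=[O:8].C[C:6]#[CH:4]>>C[c:7]1[o:1][c:6](C)[cH:4][c:2](=[O:8])[c:9]1C(F)F`

Read from left to right, both reactions drawn here are of one class: each is a [4+2] cycloaddition of an alpha-oxoketene with an alkyne to a 4H-pyran-4-one.

The same in the methoxy member and the methyl member: the alpha-oxoketene. C7 carries a methyl group and the carbonyl oxygen O1, C9 carries a difluoromethyl group, and C9 is double-bonded to the ketene carbon C2, whose oxygen is O8. The partner in each case is a terminal alkyne, with C6 triple-bonded to C4 and a hydrogen on C4. Two bonds form in both reactions: O1-C6 and C2-C4. No bond breaks outright. C7-C9 rises to a double bond, O1-C7 drops to a single bond, C9-C2 drops to a single bond, and C6-C4 ends up as a double bond.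

The one group that changes is the one on C6: a methoxy group, attached through its oxygen, in the methoxy member, and a methyl group in the methyl member. C6 gains a bond, O1-C6, and the changed group sits directly on that reacting atom.

Each product is a six-membered ring containing one oxygen. In that ring, C2 keeps O8 as its carbonyl oxygen, C4 keeps its hydrogen and C9 keeps its difluoromethyl group. The methoxy member's product has a methyl group on C7 and a methoxy group on C6; the methyl member's product has methyl groups on both C6 and C7.

Both members' barriers are counted from the separated molecules; the barriers are given in electronic energy, in the gas phase; which barrier is the lower is said only for gaps over 1.0 kcal/mol; both levels use one set of geometries, optimised at B3LYP-D3(BJ)/def2-SVP.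

For the methoxy member the barrier at B3LYP-D3(BJ)/def2-SVP is 2.8 kcal/mol, for the methyl member it is 11.5 kcal/mol; between the two lies a gap of 8.7 kcal/mol, the methoxy member being the lower.

At B3LYP-D3(BJ)/def2-TZVP, the methoxy member has a barrier of 6.6 kcal/mol and the methyl member one of 15.5 kcal/mol: the methoxy member has the lower barrier, by 8.9 kcal/mol.

The change from B3LYP-D3(BJ)/def2-SVP to B3LYP-D3(BJ)/def2-TZVP moves the methoxy member's barrier by +3.8 kcal/mol and the methyl member's by +4.0 kcal/mol; the gap, the methyl member's barrier less the methoxy member's, goes from +8.7 kcal/mol to +8.9 kcal/mol: a move of 0.2 kcal/mol.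

Among 299 counted pairs that 216 reactions of the class form, the same change of level moves a barrier by 3.6 kcal/mol in the median and a pair's gap by 0.3 kcal/mol, sizes without sign; eight of ten gaps move by 0.6 kcal/mol or less; among the 196 pairs with a called gap at B3LYP-D3(BJ)/def2-SVP the order is the same at B3LYP-D3(BJ)/def2-TZVP for 179, the other way round for none and too close to call for 17; this pair is one of those counted.

If a further pair of this class is in question, the gap at B3LYP-D3(BJ)/def2-TZVP is estimated as the gap at B3LYP-D3(BJ)/def2-SVP, plus or minus 0.6 kcal/mol in eight cases of ten; against a gap's 0.3 kcal/mol, a barrier's own median move is 3.6 kcal/mol: twice as much or more; these numbers are on the change of level alone, not on how true either level is.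

Here the gap moves by 0.2 kcal/mol, which is within the allowance of 0.6 kcal/mol; and the order stands: the lower barrier is the methoxy member's at B3LYP-D3(BJ)/def2-SVP and at B3LYP-D3(BJ)/def2-TZVP.

How often such an estimate holds was counted on some computed cases of the class; for further cases it may hold less often.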